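In `c1coc([C:10]2=[CH:11][CH2:3][CH2:9][CH:12]=[CH:1]2)c1.O=C1OC(=O)[CH:7]=[CH:4]1>>c1coc(-[c:10]2[cH:1][cH:12][cH:9][cH:3][cH:11]2)c1.O=C1OC(=O)[CH2:7][CH2:4]1` the bonds to be made are H3-C4 and H9-C7, and the bonds to be broken are H3-C3 and C9-H9.

The step drawn here, read from left to right, is a transfer of two hydrogens from a dihydroarene to an alkene, drawn as one step.

Which molecule carries the two hydrogens at the start? It is `[CH:12]1=[CH:1][C:10](c2ccco2)=[CH:11][CH2:3][CH2:9]1`, a six-membered carbon ring with two double bonds, C10-C11 and C12-C1, linked by the ring bond between C10 and C1. The remaining ring atoms, C3 and C9, are neighbouring methylene carbons. C3 is bonded to C11, C9 is bonded to C12, and each of the two bears two hydrogens: H3 is one of those on C3, H9 one of those on C9.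

What else stands on this ring? C10 carries a furan ring, attached through the furan carbon next to the oxygen. C1, C11 and C12 each bear one hydrogen.

Which molecule takes the hydrogens up? It is `O=C1[CH:4]=[CH:7]C(=O)O1`, maleic anhydride, a five-membered ring of four carbons and one oxygen. C4 and C7 are the two ring carbons joined by the double bond. Each bears one hydrogen and one carbonyl carbon, and the two carbonyl carbons are linked through the ring oxygen.

What happens to the bonds between the carbons? C4-C7 drops to a single bond. In the six-membered ring, C1-C10, C3-C9, C3-C11 and C9-C12 gain double-bond character. C10-C11 and C12-C1 are double as drawn in the reactant and become bonds of a benzene ring.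

What is new in the products? New in `[cH:9]1[cH:12][cH:1][c:10](-c2ccco2)[cH:11][cH:3]1` is the benzene ring, which carries the furan ring on C10 and one hydrogen on each of its other five carbons. New in `O=C1[CH2:4][CH2:7]C(=O)O1`, succinic anhydride, are two methylene carbons, C4 with the former H3 and C7 with the former H9.

Both barriers are electronic energies in the gas phase, counted from the separated molecules, on geometries from B3LYP-D3(BJ)/def2-SVP. The barrier of this step: 24.9 kcal/mol at B3LYP/def2-SVP; 15.5 kcal/mol at B3LYP-D3(BJ)/def2-SVP; the move, -9.4 kcal/mol. Over 32 steps of the class, computed alike, that change has a median of -8.2 kcal/mol; its middle eight tenths run from -10.6 kcal/mol to -5.3 kcal/mol: this step lies inside that span. What to allow for on a next step of this class computed alike: 2.9 kcal/mol around the barrier at B3LYP/def2-SVP with the class's median added, as in eight of ten or more of these steps. For this step the sum is 16.7 kcal/mol and the barrier at B3LYP-D3(BJ)/def2-SVP 15.5 kcal/mol: 1.2 kcal/mol apart, within the allowance; without the median added the miss is 9.4 kcal/mol; this step is one of the 32 steps counted. With the geometries unchanged, a better level, ωB97M-V/def2-TZVP, gives this step a barrier of 28.8 kcal/mol.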